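In the drawn reaction, `CC[C:8]1=[C:5](Cl)[C:2](=[O:6])[C:9](=[O:7])[O:3]1>>CC[C:8]([C:5](Cl)=[C:2]=[O:6])=[O:3].[C-:9]#[O+:7]`, an ethyl group sits on C8, a chlorine atom on C5, and an oxo group on each of C2 and C9. The step drawn here, read from left to right, is a loss of carbon monoxide from a furan-2,3-dione to an alpha-oxoketene. The reactant is a five-membered ring of four carbon atoms and one oxygen atom. In this ring, C9 bears O7 and is bonded to the ring oxygen O3, while C2 bears O6 and is bonded to C5. Two bonds break, O3-C9 and C9-C2, and both belong to C9, which leaves the ring with O7 as carbon monoxide. C9-O7 goes from the double bond of the reactant to the triple bond of the product, with formal charges of minus one on C9 and plus one on O7. O3-C8 rises to a double bond, and O3 becomes a ketone oxygen on C8. C5-C8 drops to a single bond. C2-C5 rises to a double bond, and this bond is the carbon-carbon part of the ketene. Every barrier here is an electronic energy at B3LYP-D3(BJ)/def2-SVP; barriers are heights above the reactant at its lowest located minimum; every structure stays as optimised in the gas phase; a solvent model changes the energy alone. This step has a barrier of 30.9 kcal/mol in the gas phase and one of 34.5 kcal/mol in a conductor-like polarizable continuum model of acetonitrile: a change of +3.6 kcal/mol. With 368 steps of this class counted, a median shift of +3.1 kcal/mol is found, and a span of +1.8 kcal/mol to +3.7 kcal/mol for eight of ten; this step belongs to those counted and lies within that span. As for a further step of this class, its barrier in the gas phase plus 3.1 kcal/mol stands for the one in the conductor-like model of acetonitrile; the margin that goes with the estimate is 1.3 kcal/mol, the span's greatest distance from the median; such a margin leaves the continuum model's own error aside. Taking this step as the case, 30.9 kcal/mol plus 3.1 kcal/mol is 34.0 kcal/mol; the calculation in the conductor-like model of acetonitrile gives 34.5 kcal/mol, and that leaves 0.5 kcal/mol, inside the margin; with nothing added the gap would be 3.6 kcal/mol.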